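How high is the barrier of the step `C/[CH:9]=[CH:1]/Cl.Clc1ccc([C:5](=[O:3])[O:4][OH:10])cc1>>C[C@H:9]1[C@H:1](Cl)[O:10]1.Clc1ccc([C:5]([OH:3])=[O:4])cc1`, and which number deserves that name? Three bonds form: C9-O10, C1-O10 and H10-O3. Two bonds break: O10-H10 and O10-O4. C9-C1 drops to a single bond, C5-O3 drops to a single bond and O4-C5 rises to a double bond. In `[O:3]=[C:5]([O:4][OH:10])c1ccc(Cl)cc1` O10 carries H10 and is bonded to O4; in `C[C@@H:9]1[O:10][C@H:1]1Cl` O10 bridges C9 and C1, and C1 still bears the chlorine. H10 ends on O3 of the acid `O=C(O)c1ccc(Cl)cc1`. As drawn, from left to right, this step is an epoxidation of an alkene by a peracid (the Prilezhaev reaction).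

One saddle point joins these two sides of the drawing, yet several numbers can be quoted for it. Which kind of energy does a given number belong to? How does the value move from one kind to the next? From which starting point is it counted?

For the values that follow, the level is ωB97M-V/def2-TZVP//B3LYP-D3(BJ)/def2-SVP in the gas phase, the energies are given in electronic energy and a barrier is counted from the separated molecules, unless something else is named. Start with the bare quantity: the calculation gives a 24.5 kcal/mol barrier in electronic energy above the separated molecules at ωB97M-V/def2-TZVP//B3LYP-D3(BJ)/def2-SVP in the gas phase. Zero-point energy enters next, and the step then has a 24.3 kcal/mol barrier in electronic energy with zero-point energy above the separated molecules at ωB97M-V/def2-TZVP//B3LYP-D3(BJ)/def2-SVP in the gas phase. The enthalpy count comes out as a 24.2 kcal/mol barrier in enthalpy above the separated molecules at ωB97M-V/def2-TZVP//B3LYP-D3(BJ)/def2-SVP in the gas phase. The free energy of activation is the free-energy difference between the transition state and the starting state at a given temperature and pressure, the quantity that enters the rate constant in transition-state theory. In its harmonic form the computed value is a 35.6 kcal/mol barrier in free energy (harmonic, 1 atm) above the separated molecules at ωB97M-V/def2-TZVP//B3LYP-D3(BJ)/def2-SVP in the gas phase. A change of standard state gives a 33.7 kcal/mol barrier in free energy (harmonic, 1 M) above the separated molecules at ωB97M-V/def2-TZVP//B3LYP-D3(BJ)/def2-SVP in the gas phase. Treating the low modes after Grimme leads to a 37.1 kcal/mol barrier in free energy (low modes after Grimme, 1 atm) above the separated molecules at ωB97M-V/def2-TZVP//B3LYP-D3(BJ)/def2-SVP in the gas phase. With that treatment and the molar standard state, the step carries a 35.2 kcal/mol barrier in free energy (low modes after Grimme, 1 M) above the separated molecules at ωB97M-V/def2-TZVP//B3LYP-D3(BJ)/def2-SVP in the gas phase.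

The zero remains open. With the other zero the calculation returns a 28.5 kcal/mol barrier in electronic energy above the complex of the two partners at ωB97M-V/def2-TZVP//B3LYP-D3(BJ)/def2-SVP in the gas phase. The free energy with the same low-mode treatment and standard state, from that complex, comes to a 29.2 kcal/mol barrier in free energy (low modes after Grimme, 1 M) above the complex of the two partners at ωB97M-V/def2-TZVP//B3LYP-D3(BJ)/def2-SVP in the gas phase.

Where does the step lead? The step ends with a -58.3 kcal/mol reaction energy in electronic energy between the minima at the two ends of the path at ωB97M-V/def2-TZVP//B3LYP-D3(BJ)/def2-SVP in the gas phase. The path ends with a -59.1 kcal/mol reaction energy in electronic energy between the minima at the two ends of the path at B3LYP-D3(BJ)/def2-SVP in the gas phase.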